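`C/[CH:6]=[CH:7]\[CH2:9][O:8]/[CH:4]=[CH:1]/C(=O)C(F)(F)F`

A methyl group sits on C6 and a trifluoroacetyl group sits on C1, the two carbons at the ends of a chain of six atoms. Between them stand C7, C9, O8 and C4: C6 is double-bonded to C7, C7 is bonded to the methylene carbon C9, C9 is bonded to the ether oxygen O8, O8 is bonded to C4, and C4 is double-bonded to C1. Read this way, the molecule is an allyl vinyl ether, with the methyl group on the allyl part and the ketone on the vinyl part. The carbonyl carbon of that ketone is bonded directly to C1 and carries the trifluoromethyl group.

The reaction as drawn is `C/[CH:6]=[CH:7]\[CH2:9][O:8]/[CH:4]=[CH:1]/C(=O)C(F)(F)F>>C[C@H:6]([CH:7]=[CH2:9])[C@@H:1](C(=O)C(F)(F)F)[CH:4]=[O:8]`. It is a Claisen rearrangement, and the drawing says what has to happen. C1 and C6 are unconnected in the ether and bonded in the product, so C1-C6 forms. O8 holds C9 in the ether and has lost it in the product, so O8-C9 breaks. In the same step C4-O8 rises to a double bond, C9-C7 rises to a double bond, and C1-C4 and C7-C6 each drop to a single bond.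

Now look at what the product carries. C4 and O8 have become a formyl group on C1, and C1 also holds the trifluoroacetyl group and one hydrogen, so C1 stands between two carbonyl groups. C6 holds the methyl group, one hydrogen and a vinyl group built from C7 and C9, with C9 as its methylene end. Both C1 and C6 are stereocentres as drawn. In the calculation the six reacting atoms form a ring at the saddle point: a chair, with the carbonyl of the trifluoroacetyl group s-cis to the reacting C1-C4 double bond.

How high is the barrier to this reorganisation? No structure was relaxed in a solvent: each number there rests on single points at the gas-phase geometries and is set against the gas phase; energies are electronic, at B3LYP-D3(BJ)/def2-SVP, the barrier counted from the minimum at the reactant end of the path; 0.5 kcal/mol or less counts as about the same. For this rearrangement the calculation gives a barrier of 25.3 kcal/mol in the gas phase. In the conductor-like model acetonitrile lowers the barrier by 1.4 kcal/mol and toluene lowers it by 0.7 kcal/mol. In SMD acetonitrile lowers the barrier by 0.9 kcal/mol and toluene lowers it by 0.1 kcal/mol: the second counts as about the same as in the gas phase. The two continuum models part most for toluene: SMD gives a barrier 0.6 kcal/mol higher than the conductor-like model. The charges are IAO charges. The labelled atoms are C1, C4, O8, C9, C7 and C6 as drawn, the chain from the carbon bearing the trifluoroacetyl group to the carbon bearing the methyl group: C1-C6 forms, O8-C9 breaks, C4-O8 and C9-C7 each rise to a double bond, and C1-C4 and C7-C6 each drop to a single bond. The labelled atoms bear about as much charge, whatever its sign, at the transition state as at the reactant end of the path. Take 100 steps computed alike whose labelled atoms bear about as much charge, signs aside, at the transition state: acetonitrile in the conductor-like model lowers the barrier in 51 of them, leaves it about the same in 33 and raises it in 16; this step is among the 51 with the lower barrier; in SMD acetonitrile lowers this step's barrier.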